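How far have the changing bonds come at the transition state of this step, and how high is its barrier? The step is `COC(=O)c1ccc([S@:7](=O)[O:5][CH2:4][C:2]#[C:3]C)cc1>>COC(=O)c1ccc([S:7](=O)([C:3](C)=[C:2]=[CH2:4])=[O:5])cc1`. The step drawn here, read from left to right, is a [2,3] rearrangement of a propargyl sulfinate to an allenyl sulfone.

In the reactant, S7 carries the aryl ring, whose ester group stands para, and one oxygen drawn double, and it is joined through O5 to the methylene carbon C4. C4 is bonded to C2, and C2 is triply bonded to C3, which bears a methyl group. In the product, C3 bears S7 and the methyl group. So C3-S7 forms and C4-O5 breaks. C2-C4 rises to a double bond, O5-S7 rises to a double bond, and C3-C2 goes from a triple to a double bond.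

How long are C3-S7 and C4-O5 at the saddle point, where the reacting atoms form a ring of five atoms? The optimised structure has C3-S7 at 2.26 Å and C4-O5 at 1.86 Å at the transition state. The path starts with C4-O5 at 1.43 Å at the reactant end of the path and ends with C3-S7 at 1.82 Å at the product end of the path.

How far has each bond come? By bond order is meant the Wiberg bond order in the IAO basis, by charge the IAO charge, at B3LYP-D3(BJ)/def2-SVP. In the calculation, C3-S7 has covered 45% of the way to its product bond order at the transition state, and C4-O5 has covered 47% of the way to its product bond order. The two forming and breaking bonds have made 46% of their change in bond order on average, with a synchronicity of 0.98 at the transition state. The other bonds of the ring show a C2-C4 bond order of 1.38 at the transition state, an O5-S7 bond order of 0.96 and a C3-C2 bond order of 2.27. The saddle point is central, and the path has a single stage.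

What happens to the charges on S7 and O5 on the way to the saddle point? The calculation has a charge of 1.24 e on S7 at the reactant end of the path and a charge of -0.56 e on O5. Next stand a charge of 1.51 e on S7 at the transition state and a charge of -0.70 e on O5.

How high is the climb, and where does the step end? The level is ωB97M-V/def2-TZVP//B3LYP-D3(BJ)/def2-SVP in the gas phase, the energies are given in electronic energy and a barrier is counted from the reactant at its lowest located minimum, unless something else is named. The calculation gives a barrier of 32.4 kcal/mol at ωB97M-V/def2-TZVP//B3LYP-D3(BJ)/def2-SVP in the gas phase, in electronic energy, above the reactant at its lowest located minimum. The step ends with a reaction energy of -12.2 kcal/mol at ωB97M-V/def2-TZVP//B3LYP-D3(BJ)/def2-SVP in the gas phase, in electronic energy, between the reactant and the product, each at its lowest located minimum.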